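We start at the reactant end of the path, with the two partners side by side on the board and every bond as drawn. Here is the step: `C1CC1[N+:9](=[CH2:7])[O-:8].C[C:2](C=O)=[CH2:4]>>C[C@@:2]1(C=O)[O:8][N:9](C2CC2)[CH2:7][CH2:4]1`. As drawn, from left to right, this step is a 1,3-dipolar cycloaddition of a nitrone to an alkene. On the left we have N9 with a formal positive charge, joined to a three-membered carbon ring, to O8, which bears the formal negative charge, and by a double bond to the methylene carbon C7. On the right stands C2, which carries a methyl group and a formyl group and is joined by a double bond to the methylene carbon C4. Reading across to the product, we see two bonds form, C7-C4 and O8-C2. The atoms O8, N9, C7, C4 and C2 then make up a ring of five atoms, with the three-membered ring still on N9 and both the methyl group and the formyl group still on C2. C7-N9 drops to a single bond, and C4-C2 drops to a single bond. The drawing leaves the path between the two ends open, and we now walk along it.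

Two conventions go on the board. The level is B3LYP-D3(BJ)/def2-SVP in the gas phase, the energies are given in electronic energy and a barrier is counted from the complex of the two partners, unless something else is named. Alongside that, by bond order is meant the Wiberg bond order in the IAO basis. We keep our eyes on C7 and C4, and on O8 and C2. 1% into the stretch of the path in which the bonds change, the electronic energy at B3LYP-D3(BJ)/def2-SVP in the gas phase stands at 4.3 kcal/mol above the complex of the two partners; C7-C4 is 2.76 Å long (bond order 0.07), O8-C2 is 2.64 Å long (0.04).

Now the top of the climb. Where does the transition state lie? The transition state lies at 43% of the stretch of the path in which the bonds change. The calculation puts the climb at a barrier of 11.8 kcal/mol above the complex of the two partners, in electronic energy at B3LYP-D3(BJ)/def2-SVP in the gas phase. Right beside it stands a barrier of 16.4 kcal/mol above the complex of the two partners, in electronic energy at ωB97M-V/def2-TZVP//B3LYP-D3(BJ)/def2-SVP in the gas phase. The saddle point is exo, with the formyl group as the reference group, and s-cis, and the reacting atoms form a ring of five atoms there.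

How far have the bond changes come at this saddle point? Judged by how far the bond changes have come at the transition state, 36% on average (under 40% early, over 60% late), the transition state is early; the per cent of the stretch says where it lies on the way, which is another measure. Which of the two new bonds has come further there, C7-C4 or O8-C2? C7-C4 is further along than O8-C2 at the transition state. And do these two bonds change together or one after the other? Along the path O8-C2 lags behind C7-C4. The path has a single stage.

We stay with C7-C4 and O8-C2 and walk on. 98% into the stretch of the path in which the bonds change, the electronic energy at B3LYP-D3(BJ)/def2-SVP in the gas phase stands at 13.0 kcal/mol below the complex of the two partners; C7-C4 is 1.55 Å long (bond order 0.97), O8-C2 is 1.60 Å long (0.82). The point at 98% of that stretch is not the path's end: its energy stands 5.6 kcal/mol above the minimum at the product end of the path. The step has a reaction energy that comes to -18.6 kcal/mol between the minima at the two ends of the path, in electronic energy at B3LYP-D3(BJ)/def2-SVP in the gas phase.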